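`Clc1ccc([C@@H:8]([O:7][CH:6]=[CH2:2])[CH:4]=[CH2:1])cc1`

The substrate of this case gathers its substitution at one carbon. C8 bears a hydrogen, a phenyl ring with chlorine in the para position, the ether oxygen O7 and the vinyl carbon C4, so the aryl group sits directly on a reacting atom. O7 joins C8 to C6, and C6 is double-bonded to the terminal carbon C2. On the other arm, C4 is double-bonded to the terminal carbon C1. Read along the chain, the atoms C1, C4, C8, O7, C6 and C2 make an open sequence with a double bond at each end and the single bond O7-C8 in the middle. The molecule is an allyl vinyl ether, and the reaction as drawn is its Claisen rearrangement: `Clc1ccc([C@@H:8]([O:7][CH:6]=[CH2:2])[CH:4]=[CH2:1])cc1>>Clc1ccc(/[CH:8]=[CH:4]/[CH2:1][CH2:2][CH:6]=[O:7])cc1`.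

Setting the two sides of the arrow against each other shows what has to change. The two ends of the chain are bonded in the product: C2-C1 forms. At the centre of the chain, O7-C8 breaks, which detaches the oxygen from the carbon bearing the aryl ring. C6-O7 rises to a double bond, which gives the aldehyde group, and C2-C6 drops to a single bond. On the other arm, C8-C4 rises to a double bond and C4-C1 drops to a single bond. C1 and C2 are each a terminal methylene in the reactant and a chain methylene in the product, so a two-carbon link joins the alkene to the aldehyde. The stereocentre drawn at C8 is gone from the product, which shows a trans double bond between C8 and C4. Reactant and product are isomers, and the phenyl ring with its chlorine is drawn unchanged on both sides. At the saddle point the reacting atoms form a ring of six atoms with a boat shape.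

Energies are electronic, at B3LYP-D3(BJ)/def2-SVP; the barrier is counted from the minimum at the reactant end of the path; each number in a solvent rests on single points at the gas-phase geometries and is set against the gas phase; 0.5 kcal/mol or less counts as about the same. For this rearrangement the calculation finds a barrier of 26.5 kcal/mol in the gas phase. In acetonitrile the conductor-like model lowers the barrier by 2.2 kcal/mol and SMD lowers it by 2.1 kcal/mol. In toluene the conductor-like model lowers the barrier by 1.2 kcal/mol and SMD lowers it by 1.3 kcal/mol. In the conductor-like model the barrier comes out 1.0 kcal/mol lower in acetonitrile than in toluene. By charge is meant the IAO charge. The labelled atoms are C1 and C4 of the allyl arm, C8 with its aryl ring, the oxygen O7, and C6 and C2 of the vinyl arm; at them C2-C1 forms, O7-C8 breaks, C6-O7 and C8-C4 rise to double bonds, and C2-C6 and C4-C1 drop to single bonds. At the transition state the labelled atoms bear about as much charge, signs aside, as at the reactant end of the path. Of every 100 steps computed alike whose labelled atoms bear about as much charge, signs aside, at the transition state, acetonitrile in the conductor-like model lowers the barrier in 51, leaves it about the same in 33 and raises it in 16: this step is one of the 51 with the lower barrier; in SMD acetonitrile lowers this step's barrier.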